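Faced with `C[N:8](C)C.CO[CH2:3][Br:5]>>CO[CH2:3][N+:8](C)(C)C.[Br-:5]`, the forecaster thought of a direct attack: N8 of the tertiary amine should reach C3 from the side opposite the bromine. As drawn, from left to right, this step is a Menshutkin reaction (an amine with an alkyl halide). Partner A is `C[N:8](C)C`, which bears N8, and partner B is `CO[CH2:3][Br:5]`, which bears C3 and Br5. As drawn, C3 carries the methoxy oxygen as well as the bromine, and three methyl groups stay on N8. The left-hand side holds two neutral molecules, and the right-hand side holds a cation with its charge on nitrogen beside a bromide anion.

The forecaster reasoned that a polar medium should stabilise the growing separation of charge, so the step should release energy. To the forecaster the methoxy group was the decisive feature. An oxygen lone pair should donate into C3 as that carbon turned trigonal and electron poor. The forecaster pictured a partly cationic carbon at the transition state, with both partial bonds stretched. The bromine should already have moved out, and the nitrogen would need no close approach to bring the barrier down. The tertiary amine was thought to be a good nucleophile. The forecaster argued that the help from oxygen should ease the barrier. The forecaster concluded that bond formation would still be incomplete at the saddle point, and that the release of energy and the assisted departure of bromide should place the transition state early.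

The calculation now takes up the questions of height, shape and progress, one at a time. What follows is electronic energy at M06-2X/def2-TZVP on geometries from B3LYP-D3(BJ)/ma-def2-SVP (with p functions on hydrogen) in a conductor-like polarizable continuum model of acetonitrile wherever nothing else is named, with each barrier counted from the complex of the two partners; the geometries were optimised in that medium too. The height of the climb comes out as a 4.6 kcal/mol barrier in electronic energy above the complex of the two partners at M06-2X/def2-TZVP//B3LYP-D3(BJ)/ma-def2-SVP (with p functions on hydrogen) in a conductor-like polarizable continuum model of acetonitrile. The blind forecast of 9.0 kcal/mol for the barrier in electronic energy above the complex of the two partners at M06-2X/def2-TZVP//B3LYP-D3(BJ)/ma-def2-SVP (with p functions on hydrogen) in a conductor-like polarizable continuum model of acetonitrile came out 4.4 kcal/mol too high.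

Next comes the geometry of the saddle point, one bond at a time. The leaving bromine gives C3-Br5 at 2.09 Å at the reactant end of the path and C3-Br5 at 2.44 Å at the transition state. The forecast of 2.40 Å for C3-Br5 came out 0.04 Å too short, which counts as a hit. For the incoming nitrogen, the path offers N8-C3 at 1.53 Å at the product end of the path and N8-C3 at 2.58 Å at the transition state. The forecast of 2.35 Å for N8-C3 came out 0.23 Å too short. The three reacting atoms make an angle N8-C3-Br5 of 156° at the transition state.

What does it cost to bring the two molecules into this shape? The electronic distortion energy of partner A at B3LYP-D3(BJ)/ma-def2-SVP (with p functions on hydrogen) in a conductor-like polarizable continuum model of acetonitrile, 0.1 kcal/mol, is smaller than that of partner B, 5.1 kcal/mol. Once so shaped, the two partners meet with an electronic interaction energy of -6.5 kcal/mol between the two distorted partners at the transition state at B3LYP-D3(BJ)/ma-def2-SVP (with p functions on hydrogen) in a conductor-like polarizable continuum model of acetonitrile. Among the frontier orbitals, partner A brings the HOMO of partner A at -6.0 eV at B3LYP-D3(BJ)/ma-def2-SVP (with p functions on hydrogen). Partner B brings the LUMO of partner B at -0.9 eV at B3LYP-D3(BJ)/ma-def2-SVP (with p functions on hydrogen). Which pairing of frontier orbitals lies closer? The gap from the HOMO of partner A to the LUMO of partner B at B3LYP-D3(BJ)/ma-def2-SVP (with p functions on hydrogen), 5.1 eV, is smaller than the gap from the HOMO of partner B to the LUMO of partner A at B3LYP-D3(BJ)/ma-def2-SVP (with p functions on hydrogen), 8.0 eV. Over the whole path, the calculation arrives at a reaction energy of -29.7 kcal/mol in electronic energy between the minima at the two ends of the path at M06-2X/def2-TZVP//B3LYP-D3(BJ)/ma-def2-SVP (with p functions on hydrogen) in a conductor-like polarizable continuum model of acetonitrile.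

The remaining question concerns how far charge and bonding have moved at the saddle point. The charges are IAO charges and the bond orders are of Wiberg's kind, in the IAO basis, at B3LYP-D3(BJ)/ma-def2-SVP (with p functions on hydrogen). The nitrogen N8 carries -0.23 e on N8 at the reactant end of the path and -0.20 e on N8 at the transition state. The bromine Br5 carries -0.27 e on Br5 at the reactant end of the path and -0.60 e on Br5 at the transition state. Partner A has given up 0.11 e of charge at the transition state, and partner B has taken up 0.11 e of charge at the transition state. In the bonds themselves, the saddle point has a bond order of 0.12 for N8-C3 at the transition state and a bond order of 0.49 for C3-Br5. N8-C3 has covered 10% of the way to its product bond order, and C3-Br5 has covered 41% of the way to its product bond order. Along the path the bonds change in one stage. On average the two forming and breaking bonds stand at 26% of their change in bond order at the transition state. The blind forecast that the transition state would be early holds: the transition state is early.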